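Let us walk through this case together. What could the forecaster see? It had the structures, the list of bonds that change, the level, the medium and the question asked. What could it not see? Any number from the calculation. You start from the same place, so here is the reaction as drawn: `CC[C:1]#[N+:3][CH2-:9].COC(=O)[C:5]#[C:2]C>>CC[C:1]1=[N:3][CH2:9][C:2](C)=[C:5]1C(=O)OC`.

The step drawn here, read from left to right, is a 1,3-dipolar cycloaddition of a nitrile ylide to an alkyne.

Partner A is `[CH2-:9][N+:3]#[C:1]CC`, which bears C1, N3 and C9, and partner B is `C[C:2]#[C:5]C(=O)OC`, which bears C2 and C5.

Now read the drawing with me. In partner A, C1 carries the ethyl group and N3 stands between C1 and C9. N3 bears a formal plus charge and C9 a formal minus charge. In partner B, a triple bond joins C2 and C5, C2 carries the methyl group and C5 carries the ester group. Two bonds form, C1-C5 and C9-C2. The product is a five-membered ring.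

What would you forecast from these drawings? The forecaster pictured C9 as the nucleophilic end of the dipole and C1 as its electrophilic end, probably mistakenly, since the more nucleophilic end of a simple nitrile ylide is usually the nitrile carbon, here C1. It reasoned that the ester group should make C2 the electrophilic site of the alkyne. The forecaster judged that this polar matching would be ideal. It thought that nitrile ylides should have a small orbital separation from electron-poor partners, so the barrier should be low. The forecaster expected the methyl group on C2 to raise that barrier slightly. From its picture of the dipole, it argued that charge transfer from C9 into the alkyne should dominate the interaction. C9-C2 should therefore be the shorter contact at the transition state, and C1-C5 should be the longer one. The forecaster concluded that a low barrier and a large release of energy should put the transition state early, closer to the separated molecules than to the cyclic product.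

Now to the energies. Unless something else is named, an energy here is an electronic energy with zero-point energy at ωB97M-V/def2-TZVP on geometries from B3LYP-D3(BJ)/def2-SVP in the gas phase and a barrier is counted from the separated molecules. What does the whole step release? The calculation arrives at a -95.4 kcal/mol reaction energy between the separate, relaxed molecules of the two sides, in electronic energy with zero-point energy at ωB97M-V/def2-TZVP//B3LYP-D3(BJ)/def2-SVP in the gas phase. And how high is the climb on the way there? The two partners meet over a barrier of 4.9 kcal/mol above the separated molecules, in electronic energy with zero-point energy at ωB97M-V/def2-TZVP//B3LYP-D3(BJ)/def2-SVP in the gas phase. The blind forecast of 8.0 kcal/mol for the barrier in electronic energy with zero-point energy above the separated molecules at ωB97M-V/def2-TZVP//B3LYP-D3(BJ)/def2-SVP in the gas phase lies 3.1 kcal/mol over the calculated value.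

What about the orbitals of the separate partners? You have the HOMO of partner A at -5.3 eV at B3LYP-D3(BJ)/def2-SVP facing the LUMO of partner B at -1.0 eV at B3LYP-D3(BJ)/def2-SVP. Of the two possible pairings, the gap from the HOMO of partner B to the LUMO of partner A at B3LYP-D3(BJ)/def2-SVP, 7.3 eV, is larger than the gap from the HOMO of partner A to the LUMO of partner B at B3LYP-D3(BJ)/def2-SVP, 4.3 eV. As for the course of the path, along the path the bonds change in one stage.

Next, take the geometry of the saddle point, one new bond at a time. The optimised structure has C9-C2 at 2.45 Å at the transition state. The forecast of 2.25 Å for C9-C2 is 0.20 Å shorter than the calculated value. Now the other contact, where you find C1-C5 at 2.52 Å. The forecast of 2.85 Å for C1-C5 is 0.33 Å longer than the calculated value. For scale, the finished ring has C1-C5 at 1.49 Å at the product end of the path and C9-C2 at 1.50 Å.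

How far have the electrons gone at that point? Charges are IAO charges and bond orders are Wiberg bond orders in the IAO basis, at B3LYP-D3(BJ)/def2-SVP. The new bonds show C1-C5 with a bond order of 0.14 at the transition state and C9-C2 with a bond order of 0.22. Beside them you read C5-C2 with a bond order of 2.53 and C9-N3 with a bond order of 1.41. What has happened to the charge? Here partner A has given up 0.19 e of charge at the transition state, and partner B has taken up 0.19 e of charge at the transition state. One figure remains for the bonds that are forming: the two forming bonds have made 17% of their change in bond order on average at the transition state. The blind forecast that the transition state would be early holds: this is an early transition state.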